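Question: how high is the barrier of the step `C[C:9](O)=[O:2].C=[C:4]=[C:7](C)C>>C=[C:4]1[C@:9](C)(O)[O:2][C:7]1(C)C`, and what does its transition state look like?

The forecaster could see the structures and the bonds that change, and it could see no number of the calculation. Partner A is `C=[C:4]=[C:7](C)C`, which bears C4 and C7, and partner B is `C[C:9](=[O:2])O`, which bears O2 and C9. C9 is the carbonyl carbon of the acid and carries a methyl group and a hydroxyl group. C4 is the central carbon of the allene, and C7 is the allene end with two methyl groups. The methylene group on C4 keeps its double bond in the product. Two bonds form, C9-C4 and O2-C7, so a four-membered ring closes from C4, C9, O2 and C7. In the same step C7-C4 drops to a single bond, and C9-O2 drops to a single bond.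

From these structures the forecaster reasoned that C9 would act as the electrophile and that C4 would be the carbon it engages. The forecaster expected C9-C4 to be close to a finished bond at the transition state, and it expected O2-C7 to be only partly formed. The forecaster judged the acid carbonyl a poor electrophile, since its hydroxyl group should donate into it. The forecaster reasoned that the four-membered product would lie uphill of the partners. The forecaster reasoned from both points to a figure for the barrier. Since the step should be uphill, the forecaster expected a late transition state.

The height of the climb comes next. The level is B3LYP-D3(BJ)/def2-SVP in the gas phase and the energies are given in electronic energy, unless something else is named; a barrier is counted from the separated molecules. The calculation gives a barrier of 57.1 kcal/mol in electronic energy above the separated molecules at M06-2X/def2-TZVP//B3LYP-D3(BJ)/def2-SVP in the gas phase. A second evaluation of the same points arrives at a barrier of 54.1 kcal/mol in electronic energy above the separated molecules at ωB97M-V/def2-TZVP//B3LYP-D3(BJ)/def2-SVP in the gas phase. Split into its parts, the 26.4 kcal/mol of electronic energy to distort partner A, the 37.6 kcal/mol of electronic energy to distort partner B and the electronic interaction energy of -13.4 kcal/mol between them add up to the barrier of 50.6 kcal/mol in electronic energy above the separated molecules at B3LYP-D3(BJ)/def2-SVP in the gas phase. The blind forecast of 38.0 kcal/mol for the barrier in electronic energy above the separated molecules at B3LYP-D3(BJ)/def2-SVP in the gas phase was 12.6 kcal/mol too low.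

Then the two forming bonds, the carbon-carbon bond to begin with. The path closes with C9-C4 measuring 1.52 Å at the product end of the path. The optimised geometry has C9-C4 measuring 1.66 Å at the transition state. The forecast of 2.00 Å for C9-C4 was 0.34 Å too long.

The oxygen side is next. Here the calculation has O2-C7 measuring 1.46 Å at the product end of the path and O2-C7 measuring 2.36 Å at the transition state. The forecast of 2.45 Å for O2-C7 was 0.09 Å too long, which counts as a hit.

What remains is the look of the transition state. By bond order is meant the Wiberg bond order in the IAO basis, by charge the IAO charge. Partner A has given up 0.40 e of charge at the transition state, and partner B has taken up 0.40 e of charge at the transition state. Between the forming bonds, the bond order of C9-C4 at the transition state, 0.71, is larger than that of O2-C7, 0.24. Measured against the whole path, C9-C4 has made 75% of its change in bond order at the transition state, and O2-C7 has made 27% of its change in bond order. On average the two forming bonds stand at 51% of their change in bond order. The blind forecast that the transition state would be late does not hold: the transition state is central.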